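The propanoyl member as drawn: `CCC(=O)C[N+:2]([B-:8](F)(F)[CH2:1][CH:7]=[CH2:6])=[CH2:4]>>CCC(=O)C[N:2]([B:8](F)F)[CH2:4][CH2:6][CH:7]=[CH2:1]`. The propyl member as drawn: `CCCC[N+:2]([B-:8](F)(F)[CH2:1][CH:7]=[CH2:6])=[CH2:4]>>CCCC[N:2]([B:8](F)F)[CH2:4][CH2:6][CH:7]=[CH2:1]`. The two reactions shown share their class: either one, taken from left to right as drawn, is a transfer of the allyl group from boron to the imine carbon within the adduct of an allylborane with an imine, over a ring of six, giving an aminoborane.

One change separates the two structures: the methylene on N2 carries a propanoyl group in the propanoyl member and a propyl group in the propyl member. The group's attached carbon is a carbonyl carbon in the first case and a methylene carbon in the second. On the left-hand side of both members stands the adduct. N2 has a formal plus charge and a double bond to the methylene carbon C4. B8 has a formal minus charge, two fluorines, and an allyl group bound through C1, with its double bond between C6 and C7. On the right-hand side stands the aminoborane, with N2 and B8 uncharged and a butenyl chain on N2, running from C4 to the terminal alkene carbon C1. For both members, C6-C4 is the new bond and C1-B8 is lost. C7-C1 rises to a double bond. C6-C7 drops to a single bond, and N2-C4 drops to a single bond as well. On each side the changed group is further off: its attached carbon stands two bonds from N2, through that methylene.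

The four numbers rest on the structures optimised at B3LYP-D3(BJ)/def2-SVP; either member's reaction energy is a difference between the reactant and the product, each at its lowest located minimum: right-hand side less left-hand side; lower means further towards the negative; at 1.0 kcal/mol or less apart, two reaction energies are too close to call; what is compared throughout is the electronic reaction energy in the gas phase. At M06-2X/def2-TZVP, -26.8 kcal/mol is computed as the reaction energy of the propanoyl member, -25.7 kcal/mol as that of the propyl member: the propanoyl member is lower in reaction energy by 1.1 kcal/mol. At ωB97M-V/def2-TZVP the reaction energy of the propanoyl member is -26.1 kcal/mol and that of the propyl member -25.4 kcal/mol: too close to call, the difference being 0.7 kcal/mol. On paper, the propyl member's reaction forwards and the propanoyl member's backwards add up to an exchange, whose energy is the propyl member's reaction energy less the propanoyl member's. The step from M06-2X/def2-TZVP to ωB97M-V/def2-TZVP changes the reaction energy of the propanoyl member by +0.7 kcal/mol and that of the propyl member by +0.3 kcal/mol; that takes the difference from +1.1 kcal/mol to +0.7 kcal/mol: a change of 0.4 kcal/mol. For 182 counted pairs from 134 reactions of the class, a reaction energy shifts by 0.3 kcal/mol in the median, a difference by 0.2 kcal/mol (sizes only); eight in ten differences change by 0.3 kcal/mol at most; for the 128 pairs that can be ranked at M06-2X/def2-TZVP, the ranking at ωB97M-V/def2-TZVP is the same in 113, reversed in none and too close to call in 15; this pair was itself counted for the class. Given a further pair from this class, take the difference at ωB97M-V/def2-TZVP to be its value at M06-2X/def2-TZVP: within 0.3 kcal/mol of that value eight times out of ten; the ranking is kept in 113 of 128 ranked pairs; one reaction energy alone shifts by 0.3 kcal/mol in the median, more than the 0.2 kcal/mol of a difference but short of double; the accuracy of either level is not what these counts test. Carried over unchanged, this pair's difference would be off by 0.4 kcal/mol, outside the 0.3 kcal/mol allowed; the ranking that can be given at M06-2X/def2-TZVP, with the propanoyl member lower, is too close to call at ωB97M-V/def2-TZVP.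

How often such an estimate holds was counted on some computed cases of the class; for further cases it may hold less often.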